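Take this reaction, and look at the groups that sit on and next to its reacting atoms: `[H]/[O+:6]=[C-:9]/[CH:7](C)/[C:4](C)=C/N>>C[C:4](=C\N)/[C:9]([OH:6])=[CH:7]\C`. In this step a carbon-carbon bond forms, a carbon-carbon bond breaks, a carbon-carbon single bond becomes a double bond and a carbon-oxygen double bond becomes a single bond; the steps of its class, steps that start from one molecule, taken from a public data set and computed anew, all share this pattern of bonds between the same elements. For the class it counts which bonds change and which of them share an atom, nothing else in the molecule; no member has more than 10 non-hydrogen atoms.

What do you find at C9? It carries two neighbours, O6 and C7, and no hydrogen. O6 bears one hydrogen and is drawn with a formal plus charge, double-bonded to C9, which is drawn with a formal minus charge. Beside it, C7 is a saturated carbon that carries one hydrogen and one methyl group and links C9 to C4. And C4? It carries a methyl group, is bonded to C7, and has a double bond to a carbon that bears an amino group. Which bonds must change? C9-C4 forms and C4-C7 breaks. C9-O6 drops to a single bond, and C9-C7 rises to a double bond. Where is the ring in all this? At the saddle point C4, C7 and C9 form a three-membered ring, and O6 lies outside it. What is new in the product? It is an uncharged diene in which C9 bears a hydroxyl group, the new bond to C4 and the new double bond to C7.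

Both barriers count from the minimum at the reactant end of the path, at B3LYP-D3(BJ)/def2-SVP in the gas phase, with geometries and harmonic frequencies of that level; in this class one molecule passes through the saddle point. To the electronic barrier is added the change in zero-point energy, the energy that a molecule's vibrations keep even at absolute zero. This step's barrier is 22.6 kcal/mol in electronic energy and 21.0 kcal/mol with zero-point energy: a correction of -1.6 kcal/mol. Four in five of 46 counted steps of the class show a correction from -1.9 kcal/mol to -0.7 kcal/mol, median -1.1 kcal/mol; this step's correction lies inside that range. With only the electronic barrier of a further step in hand: take off 1.1 kcal/mol, keep 0.8 kcal/mol as margin; at least four of five counted steps lay inside. Tried on this step: 22.6 kcal/mol with 1.1 kcal/mol taken off comes to 21.5 kcal/mol; the calculation gives 21.0 kcal/mol: 0.5 kcal/mol off, inside the margin.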